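Both reactants are acyl azides, `COC[C@H:5](C)[C:9](=O)[N:8]=[N+:1]=[N-:6]` and `CC[C@@H:5](C)[C:9](=O)[N:8]=[N+:1]=[N-:6]`. The carbonyl carbon C9 carries the azide chain N8, N1, N6 on one side and the stereocentre C5 on the other. C5 bears a methyl group and a hydrogen in both members. Its third group is what varies: a methoxymethyl group in one member, an ethyl group in the other. Each of these groups joins C5 through a methylene, and in the methoxymethyl group the oxygen stands two bonds from C5.

Which bonds have to change? C5-N8 forms, C5-C9 breaks and N8-N1 breaks, and N1 and N6 leave as dinitrogen. The varied group sits directly on C5, an atom that gains one bond and loses another.

What should that group do? The forecaster pictured C5 as carrying a partial positive charge as C5-C9 broke. The forecaster reasoned that a plain alkyl donor like ethyl would support that charge and ease the shift. The forecaster reasoned that the ether oxygen would withdraw density through the sigma bonds and would hamper the migration. The forecaster expected the ethyl member to have the lower barrier, and it guessed a gap arising from this remote withdrawal.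

The level is ωB97M-V/def2-TZVP//B3LYP-D3(BJ)/def2-SVP in the gas phase and the energies are given in electronic energy, unless something else is named; a barrier is counted from the reactant at its lowest located minimum. On the order of the two barriers, the blind forecast that the ethyl member would have the lower barrier holds: the barrier in electronic energy above the reactant at its lowest located minimum at ωB97M-V/def2-TZVP//B3LYP-D3(BJ)/def2-SVP in the gas phase for the methoxymethyl member, 27.9 kcal/mol, is higher than that for the ethyl member, 26.1 kcal/mol. The blind forecast of 1.5 kcal/mol for the gap by which the ethyl member would lie below the other, both barriers taken in electronic energy above the reactant at its lowest located minimum at ωB97M-V/def2-TZVP//B3LYP-D3(BJ)/def2-SVP in the gas phase, came out 0.3 kcal/mol too small, which counts as a hit.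

In the calculation, the barrier in electronic energy above the reactant at its lowest located minimum at ωB97M-V/def2-TZVP//B3LYP-D3(BJ)/def2-SVP in the gas phase of the ethyl member lies 1.8 kcal/mol below that of the methoxymethyl member.

How far has each bond come at the transition state? By bond order is meant the Wiberg bond order in the IAO basis, at B3LYP-D3(BJ)/def2-SVP. The questions begin at C5, where the group stands, with the new bond to N8. At the transition state of the methoxymethyl member, C5-N8 is less advanced than N8-N1. Turning to C5-C9, N8-N1 is further along than C5-C9 at the transition state of the methoxymethyl member.

Now the ethyl member, bond by bond. At the transition state of the ethyl member, C5-N8 is less advanced than N8-N1. For C5-C9, N8-N1 is further along than C5-C9 at the transition state of the ethyl member.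

What do the two transition states show when set beside each other? Across the pair, the two members are about the same in the mean share of their change in bond order that the three forming and breaking bonds have made, the share of its change in bond order that C5-N8 has made, the share of its change in bond order that C5-C9 has made, the share of its change in bond order that N8-N1 has made and the synchronicity, all at the transition state. The transition state is early in both members.

Where does the step end? Each member gives dinitrogen and an isocyanate, `COC[C@H](C)N=C=O` for the methoxymethyl member and `CC[C@@H](C)N=C=O` for the ethyl member. As computed, the reaction energy in electronic energy between the separate, relaxed molecules of the two sides at ωB97M-V/def2-TZVP//B3LYP-D3(BJ)/def2-SVP in the gas phase for the methoxymethyl member, -55.1 kcal/mol, is lower than that for the ethyl member, -53.9 kcal/mol.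

And the barriers at the level that supplied the geometries? By the computed energies, the barrier in electronic energy above the reactant at its lowest located minimum at B3LYP-D3(BJ)/def2-SVP in the gas phase for the ethyl member, 34.0 kcal/mol, is lower than that for the methoxymethyl member, 35.7 kcal/mol.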